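Which bonds change in the step `CCOC(=O)[C:9]#[N+:3][S-:5].FC(F)(F)[C:6]#[CH:8]>>CCOC(=O)[c:9]1[n:3][s:5][c:6](C(F)(F)F)[cH:8]1`, and what barrier does the calculation give for it?

Two bonds have to be made, C9-C8 and S5-C6, and none of the drawn bonds has to be broken. C9-N3 and C8-C6 stand as triple bonds on the left of the arrow and as ring bonds on the right. The left reactant is a nitrile sulfide: C9 carries the ethyl ester group and is triply bonded to N3, N3 bears a formal positive charge, and the terminal S5 bears a formal negative charge. The right reactant is a terminal alkyne: C8 carries the one hydrogen, and C6 carries the trifluoromethyl group. C9, N3 and S5 make a chain of three atoms, C6 and C8 make a pair, and a new bond at each end of the chain closes the ring. The product ring has five members and runs C9, N3, S5, C6, C8 and back to C9. The orientation is fixed by the drawing: sulfur ends up on the carbon that bears the trifluoromethyl group, and the carbon with the ester group ends up on the carbon that bears the hydrogen. The product is thus an isothiazole with the ester group on C9, beside N3, and the trifluoromethyl group on C6, beside S5. Every atom of both reactants is kept, and the formal charges of the left reactant are gone in the product. The ester group and the trifluoromethyl group pass through unchanged as drawn. What remains is the height of the saddle point on the way to this ring.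

Energies are electronic, at B3LYP-D3(BJ)/def2-SVP; the barrier is counted from the complex of the two partners; each number in a solvent rests on single points at the gas-phase geometries and is set against the gas phase; 0.5 kcal/mol or less counts as about the same. The calculation gives a barrier of 6.8 kcal/mol in the gas phase for this step. Each of the two new bonds joins a carbon of the alkyne to one end of the chain. For acetonitrile, the conductor-like model raises the barrier by 0.9 kcal/mol; SMD raises it by 1.0 kcal/mol. For toluene, the conductor-like model raises the barrier by 0.4 kcal/mol; SMD raises it by 0.7 kcal/mol: the first counts as about the same as in the gas phase. Acetonitrile and toluene leave the barrier about where the other does, 0.5 kcal/mol apart, both in the conductor-like model. By charge is meant the IAO charge. The labelled atoms are C9, N3 and S5 of the nitrile sulfide and C6 and C8 of the alkyne; at them C9-C8 and S5-C6 form, while C9-N3 and C8-C6 go from triple bonds as drawn to ring bonds. At the transition state the labelled atoms bear 0.20 e more charge, signs aside, than at the reactant end of the path. Take 100 steps computed alike whose labelled atoms bear over 0.10 e more charge, signs aside, at the transition state: acetonitrile in the conductor-like model lowers the barrier in 64 of them, leaves it about the same in 21 and raises it in 15; this step is among the 15 with the higher barrier; in SMD acetonitrile raises this step's barrier.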